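On both sides of this step the rhodium keeps its phosphine chelate, its methanol and its other hydride, and the cyclohexane ring stays fused to the lactone, with the exocyclic methylene untouched. The step reads `[RhH2+:5]<-1<-2(<-[P:4](c3ccccc3)(CCC[P:2]2(c2ccccc2)c2ccccc2)c2ccccc2)(<-[OH]C)<-[CH2:1]=[CH:6]1[C@]12CCCC[C@H]1C(C(OC2)=O)=C>>[RhH+:5]<-1(<-[OH]C)(<-[P:4](CCC[P:2]1(c1ccccc1)c1ccccc1)(c1ccccc1)c1ccccc1)[C@H:6]([C@@]12[C@H](C(C(OC2)=O)=C)CCCC1)[CH3:1]`.

What happens here is a hydride shift from a cationic rhodium dihydride to the end carbon of a bound alkene. In the starting complex Rh5 holds bis(diphenylphosphino)propane and methanol. The metal also holds both hydrides and, side-on through C1 and C6, the vinyl group on the quaternary ring-fusion carbon. Both energies and geometries were obtained with OrbMol v2, a neural network potential. The alkene starts lined up with the bond from Rh5 to H5, so no turn is in the barrier.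

Having seen a note on the starting form, the drawing and the kind of step, and no number, the forecaster judged the hydrides on this cationic metal fairly electron-poor, and read methanol as a weak, labile donor beside a wide-bite diphosphine with bulky phenyl groups. With little reorganisation needed, and a hydride shift onto a held alkene ordinarily easy, the forecaster started from a low barrier. H5 was going to C1, which left rhodium on C6, a secondary carbon beside the quaternary centre, and the forecaster pictured the polycycle pressing against the phenyl groups as Rh5-C6 tightened, adding somewhat to the barrier and taking away some driving force. Against the gain of a strong carbon-hydrogen bond and a metal-alkyl bond, the forecaster set the lost hold on the alkene and an unsaturated metal, whose empty site an agostic contact or a nearby oxygen or alkene of the lactone might partly fill, and settled on a step nearly thermoneutral and slightly downhill. The saddle point was pictured as fairly early and compact, with H5 bridging the metal and C1 and Rh5-H5 stretching only a little.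

OrbMol v2 imitates ωB97M-V/def2-TZVPD; a small network trained at this level on similar steps corrected its electronic energies. The whole bears a single positive charge in all, with no counterion. Gas-phase electronic energy is meant, measured from the first minimum. The step comes out with a 4.7 kcal/mol barrier. The path started from a single initial conformer. The forecast of 9.5 kcal/mol for the barrier lay 4.8 kcal/mol too high. The end lies 1.2 kcal/mol below the start. The guess for end minus start, -2.5 kcal/mol, proved 1.3 kcal/mol too low. Zero-point energy is missing from the electronic energies, and a hydrogen moves in this step.

Now the geometry. C1-H5 forms while Rh5-H5 and Rh5-C1 turn into an agostic contact. Rh5-H5 passes from 1.57 Å through 1.60 Å in the transition state to 1.80 Å. The guess for Rh5-H5 at the saddle, 1.67 Å, came out 0.07 Å too long. At the start Rh5-C1 is 2.27 Å, at the saddle point 2.22 Å, at the end 2.29 Å. No length is given for C1-H5 at the saddle point, where the method is less certain. C1-H5 is 1.19 Å at the end. At the end H5 and C1 are held by Rh5 in an agostic contact, which the drawing does not show.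

Look next at the carbons. Rh5-C6 is 2.19 Å at the transition state and 2.08 Å at the end. C6-C1 moves from 1.37 Å through 1.42 Å in the transition state to 1.50 Å. The chelate has its own story. At the saddle point Rh5-P4 comes to 2.36 Å; it is 2.39 Å at the start and 2.26 Å at the end. Rh5-P2 reads 2.32 Å at the transition state, against 2.26 Å at the start and 2.38 Å at the end.

Keep the limits in view. Forms with the ligands rearranged were not computed. The earlier and later steps of the cycle were left out.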